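Two bonds have to form in `C[N-:4][N+:9]#[C:1]C1CCCC1.C[N:2]=[CH2:6]>>C[N:4]1[N:9]=[C:1](C2CCCC2)[N:2](C)[CH2:6]1`: C1-N2 and N4-C6. As drawn, from left to right, this step is a 1,3-dipolar cycloaddition of a nitrile imine to an imine. What has to be known at the outset is which atoms meet. C1 carries the cyclopentyl ring and is joined to N9; N9 is joined to N4, which carries a methyl group and the formal negative charge. In the partner, N2 carries a methyl group and is double-bonded to the methylene end, C6. Closing both new bonds links N4, N9, C1, N2 and C6 into a ring of five atoms. N2-C6 drops to a single bond, and C1-N9, drawn triple on the left, is drawn double on the right.

How high is the saddle point between these two ends? And which of several numbers deserves the name barrier? The terms have to be fixed before any number can answer. The setting, unless another is named: electronic energy, ωB97M-V/def2-TZVP//B3LYP-D3(BJ)/def2-SVP, the gas phase, with a barrier measured from the complex of the two partners. In these terms the calculation finds a barrier of 10.0 kcal/mol in electronic energy above the complex of the two partners at ωB97M-V/def2-TZVP//B3LYP-D3(BJ)/def2-SVP in the gas phase.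

What happens once the vibrations at zero point are counted? The saddle point then carries a barrier of 10.3 kcal/mol in electronic energy with zero-point energy above the complex of the two partners at ωB97M-V/def2-TZVP//B3LYP-D3(BJ)/def2-SVP in the gas phase. Is that a real change? Going from electronic energy to electronic energy with zero-point energy at B3LYP-D3(BJ)/def2-SVP in the gas phase moves the barrier, counted from the complex of the two partners, by 0.3 kcal/mol: the two values count as about the same.

The next kind of energy needs a definition. It is the heat taken up at constant pressure on the climb from the starting minimum to the saddle point. For this step the calculation has a barrier of 9.2 kcal/mol in enthalpy above the complex of the two partners at ωB97M-V/def2-TZVP//B3LYP-D3(BJ)/def2-SVP in the gas phase. How far does that stand from the bare electronic value? Going from electronic energy to enthalpy at B3LYP-D3(BJ)/def2-SVP in the gas phase moves the barrier, counted from the complex of the two partners, by 0.8 kcal/mol: the two values count as about the same.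

One further kind of energy is still open. The harmonic treatment assigns the step a barrier of 13.2 kcal/mol in free energy (harmonic, 1 atm) above the complex of the two partners at ωB97M-V/def2-TZVP//B3LYP-D3(BJ)/def2-SVP in the gas phase. What size has that shift? Going from electronic energy to free energy (harmonic, 1 atm) at B3LYP-D3(BJ)/def2-SVP in the gas phase raises the barrier, counted from the complex of the two partners, by 3.2 kcal/mol.

A sceptic asks next how much of this rests on the treatment of the low modes. With low modes after Grimme, the step carries a barrier of 12.0 kcal/mol in free energy (low modes after Grimme, 1 atm) above the complex of the two partners at ωB97M-V/def2-TZVP//B3LYP-D3(BJ)/def2-SVP in the gas phase. And the shift on that footing? Going from electronic energy to free energy (low modes after Grimme, 1 atm) at B3LYP-D3(BJ)/def2-SVP in the gas phase raises the barrier, counted from the complex of the two partners, by 2.0 kcal/mol.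

One choice remains open, the standard state. The harmonic count on the other standard state gives a barrier of 13.2 kcal/mol in free energy (harmonic, 1 M) above the complex of the two partners at ωB97M-V/def2-TZVP//B3LYP-D3(BJ)/def2-SVP in the gas phase. The count with low modes after Grimme comes to a barrier of 12.0 kcal/mol in free energy (low modes after Grimme, 1 M) above the complex of the two partners at ωB97M-V/def2-TZVP//B3LYP-D3(BJ)/def2-SVP in the gas phase.

Where does the step lead? The step has a reaction energy that comes to -57.5 kcal/mol in electronic energy between the minima at the two ends of the path at B3LYP-D3(BJ)/def2-SVP in the gas phase. It also has a reaction energy that comes to -64.2 kcal/mol in electronic energy between the minima at the two ends of the path at ωB97M-V/def2-TZVP//B3LYP-D3(BJ)/def2-SVP in the gas phase.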